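`C[C:4](=[CH:3][C:5](C)(C)[CH3:1])[CH3:9]`

Six atoms, C5, C1, H9, C9, C4 and C3 in that order round, make up the ring in which the bonds change at the saddle point of this reaction: `C[C:4](=[CH:3][C:5](C)(C)[CH3:1])[CH3:9]>>C[C:4]([CH:3]=[C:5](C)C)=[CH2:9].[CH4:1]`.

This step is classed by the bonds that change in it: a carbon-hydrogen bond forms, a carbon-carbon bond breaks, a carbon-hydrogen bond breaks, two carbon-carbon single bonds become double bonds and a carbon-carbon double bond becomes a single bond; the other members are steps that start from one molecule, taken from two public data sets and computed anew, that share this pattern. The sorting looks at the changing bonds and at which of them share an atom, at nothing beyond in the molecule; the members hold up to 9 non-hydrogen atoms.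

The reactant, `C[C:4]([CH3:9])=[CH:3][C:5](C)(C)[CH3:1]`, is a single open-chain alkene with eight carbon atoms. Its double bond joins C4 and C3. C3 bears one hydrogen and a single bond to C5. C4 bears two methyl groups, and one of them is C9, with H9 among its three hydrogens. C5 has four carbon neighbours: C3 and three methyl groups, one of which is C1. C3 thus stands between C4 and C5, and the methyl carbons C9 and C1 sit on those two atoms. In this one step the C9-H9 bond breaks, the C1-H9 bond forms and the C5-C1 bond breaks. One molecule gives two. C1, now carrying the former H9, is methane, `C`. The other product, `[CH2:9]=[C:4](C)[CH:3]=[C:5](C)C`, is a diene: C9-C4 rises to a double bond, C4-C3 drops to a single bond and C5-C3 rises to a double bond. C9 is now a methylene end, and C5 bears two methyl groups.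

B3LYP-D3(BJ)/def2-SVP, gas phase, for energies, geometries and harmonic frequencies alike; in this class one molecule passes through the saddle point, and both barriers count from the minimum at the reactant end of the path. At absolute zero the vibrations still hold energy, the zero-point energy; its change up to the saddle point corrects the electronic barrier. The electronic barrier of this step, 74.8 kcal/mol, becomes 69.6 kcal/mol with zero-point energy: the correction amounts to -5.2 kcal/mol. -4.6 kcal/mol is the median correction over 30 of the class's steps, and -5.7 kcal/mol to -3.9 kcal/mol holds four in five of them; the step told here lies inside that range. With only the electronic barrier of a further step in hand: take off 4.6 kcal/mol, keep 1.1 kcal/mol as margin; at least four of five counted steps lay inside. Applied here the rule yields 70.2 kcal/mol, the calculation 69.6 kcal/mol; that leaves 0.6 kcal/mol, which is inside the margin. This step's electronic barrier is better taken from ωB97M-V/def2-TZVP, which on the same geometries gives 83.6 kcal/mol.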